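Look at the structures as drawn: `C[C:5]#[N+:10][C-:6](C)[CH:1]=[C:3](C)[CH3:7]>>C/[CH:5]=[N:10]/[C:6](C)=[CH:1]\[C:3](C)=[CH2:7]`. C5 carries a methyl group and is triply bonded to N10, which bears the formal positive charge. C6 bears the formal negative charge, a methyl group and the vinyl carbon C1. C3, the other end of that vinyl group, carries two methyl groups, and one of them is C7, which holds H7.

What must change between the two sides? H7-C7 breaks and H7-C5 forms. C7-C3 rises to a double bond, C3-C1 drops to a single bond, C1-C6 rises to a double bond, and C5-N10 drops from a triple to a double bond.

The step drawn here, read from left to right, is a [1,6] shift of hydrogen from a methyl group, cis to the dipole on the far carbon of the vinyl group, to the nitrile carbon of a C-vinyl nitrile ylide, giving a 2-azatriene.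

How high is the saddle point between these two minima? And is one number enough to answer that? A height needs its terms fixed. Here, energies are given in electronic energy at ωB97M-V/def2-TZVP//B3LYP-D3(BJ)/def2-SVP in the gas phase and a barrier is counted from the reactant at its lowest located minimum, unless something else is named. On those terms the step faces a 14.3 kcal/mol barrier at ωB97M-V/def2-TZVP//B3LYP-D3(BJ)/def2-SVP in the gas phase, in electronic energy, above the reactant at its lowest located minimum.

Does the method of calculation move that figure? Keeping the structures of the saddle point and of the minima on both sides as B3LYP-D3(BJ)/def2-SVP gave them, the barrier in electronic energy above the reactant at its lowest located minimum in the gas phase is 11.2 kcal/mol at B3LYP-D3(BJ)/def2-SVP, 12.5 kcal/mol at B3LYP-D3(BJ)/def2-TZVP, 12.2 kcal/mol at ωB97X-D/def2-SVP, 13.8 kcal/mol at ωB97X-D/def2-TZVP and 14.3 kcal/mol at ωB97M-V/def2-TZVP.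

What does each change come to, measured against the level that supplied the geometries? Begin with the basis set alone. Set against B3LYP-D3(BJ)/def2-SVP, B3LYP-D3(BJ)/def2-TZVP//B3LYP-D3(BJ)/def2-SVP raises the barrier, counted from the reactant at its lowest located minimum, by 1.3 kcal/mol; both barriers are in electronic energy in the gas phase.

Does a change of functional on the original basis set move the barrier? Set against B3LYP-D3(BJ)/def2-SVP, ωB97X-D/def2-SVP//B3LYP-D3(BJ)/def2-SVP moves the barrier, counted from the reactant at its lowest located minimum, by 1.0 kcal/mol: the two values count as about the same; both barriers are in electronic energy in the gas phase.

And what happens when functional and basis set are both exchanged? Set against B3LYP-D3(BJ)/def2-SVP, ωB97X-D/def2-TZVP//B3LYP-D3(BJ)/def2-SVP raises the barrier, counted from the reactant at its lowest located minimum, by 2.6 kcal/mol; both barriers are in electronic energy in the gas phase.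

One question remains open: does the surrounding medium count? Two solvents, each treated with two continuum models, have to be checked one at a time.

For the first solvent, at B3LYP-D3(BJ)/def2-SVP, in electronic energy, a conductor-like polarizable continuum model of acetonitrile in place of the gas phase raises the barrier, counted from the reactant at its lowest located minimum, by 1.4 kcal/mol. Next, at B3LYP-D3(BJ)/def2-SVP, in electronic energy, the SMD (solvation model based on density) continuum model of acetonitrile in place of the gas phase raises the barrier, counted from the reactant at its lowest located minimum, by 2.3 kcal/mol.

Turning to the second solvent, at B3LYP-D3(BJ)/def2-SVP, in electronic energy, a conductor-like polarizable continuum model of toluene in place of the gas phase moves the barrier, counted from the reactant at its lowest located minimum, by 0.7 kcal/mol: the two values count as about the same. Next, at B3LYP-D3(BJ)/def2-SVP, in electronic energy, the SMD (solvation model based on density) continuum model of toluene in place of the gas phase raises the barrier, counted from the reactant at its lowest located minimum, by 1.5 kcal/mol.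

Where does the step lead, once the saddle point is passed? The step shows a -24.9 kcal/mol reaction energy at ωB97M-V/def2-TZVP//B3LYP-D3(BJ)/def2-SVP in the gas phase, in electronic energy, between the minima at the two ends of the path. The calculation also returns a -18.9 kcal/mol reaction energy at B3LYP-D3(BJ)/def2-SVP in the gas phase, in electronic energy, between the minima at the two ends of the path.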